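Question: for the fragmentation `C[C:1](C)([CH3:2])[CH2:6][CH:5]=O>>C[C:1](C)=[CH2:6].O=[CH:5][CH3:2]`, how high is the barrier at each of the levels applied to the same set of optimised structures?

Answer. Start with the bonds. C2-C5 forms, while C1-C2 breaks and C6-C5 breaks, and C1-C6 rises to a double bond. Read on the reactant `C[C:1](C)([CH3:2])[CH2:6][CH:5]=O`, this says that a methyl group, C2, leaves the quaternary carbon C1 and is taken up by the aldehyde carbon C5, which in turn lets go of the methylene carbon C6. What remains of the carbon skeleton is the alkene `[CH2:6]=[C:1](C)C`; the formyl group with its new methyl group is `[CH3:2][CH:5]=O`. One molecule becomes two. At the saddle point the reacting atoms C1, C2, C5 and C6 form a ring of four atoms.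

The saddle point and the minima on both sides of it were optimised at B3LYP-D3(BJ)/def2-SVP in the gas phase; every other level is a single point on those structures. Two things are open. How high is the barrier at the geometry's own level? And what does each of the other levels make of the same saddle point?

A convention comes before any energy: energies are given in electronic energy at B3LYP-D3(BJ)/def2-SVP in the gas phase, unless something else is named, and a barrier is counted from the minimum at the reactant end of the path.

At the geometry's own level the fragmentation has an 81.8 kcal/mol barrier in electronic energy above the minimum at the reactant end of the path at B3LYP-D3(BJ)/def2-SVP in the gas phase. Single points on the same structures yield an 82.3 kcal/mol barrier in electronic energy above the minimum at the reactant end of the path at B3LYP/def2-SVP//B3LYP-D3(BJ)/def2-SVP in the gas phase. The remaining level returns an 85.1 kcal/mol barrier in electronic energy above the minimum at the reactant end of the path at ωB97M-V/def2-TZVP//B3LYP-D3(BJ)/def2-SVP in the gas phase.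

Now the energy of the step from end to end, in the same order of levels. The calculation finds a reaction energy of 19.3 kcal/mol in electronic energy between the minima at the two ends of the path at B3LYP-D3(BJ)/def2-SVP in the gas phase. Next stands a reaction energy of 17.3 kcal/mol in electronic energy between the minima at the two ends of the path at B3LYP/def2-SVP//B3LYP-D3(BJ)/def2-SVP in the gas phase. Then comes a reaction energy of 19.5 kcal/mol in electronic energy between the minima at the two ends of the path at ωB97M-V/def2-TZVP//B3LYP-D3(BJ)/def2-SVP in the gas phase.

What is left is the shift of the barrier against the geometry's own level. For this saddle point, going from B3LYP-D3(BJ)/def2-SVP to B3LYP/def2-SVP//B3LYP-D3(BJ)/def2-SVP, in electronic energy in the gas phase, moves the barrier, counted from the minimum at the reactant end of the path, by 0.5 kcal/mol, which counts as about the same. For the other level, going from B3LYP-D3(BJ)/def2-SVP to ωB97M-V/def2-TZVP//B3LYP-D3(BJ)/def2-SVP, in electronic energy in the gas phase, raises the barrier, counted from the minimum at the reactant end of the path, by 3.3 kcal/mol.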